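In `CC/[CH:8]=[C:2](/C(=[OH+])[CH:5]=[CH2:7])C(F)(F)F>>CC[C@H:8]1[CH2:7][CH+:5]C(O)=[C:2]1C(F)(F)F`, C2 carries the trifluoromethyl group, and C8, joined to C2 by a double bond, carries an ethyl group and one hydrogen. C2 is also bonded to a central carbon, whose oxygen bears a hydrogen and the formal positive charge. On the far side of that central carbon stands C5, with one hydrogen, double-bonded to C7, a methylene end.

As drawn, from left to right, this step is a Nazarov cyclisation.

What kind of molecule is the reactant? It is an open chain with no ring. Two carbon-carbon double bonds, C2-C8 and C7-C5, stand one on each side of the central carbon. The stretch C8, C2, central carbon, C5, C7 has five carbons, and C7 and C8 are its ends.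

Which bonds change? One bond forms: C7-C8 joins the two ends of that stretch. It links C8, with its ethyl group and hydrogen, to C7, which carries hydrogens alone. C7-C5 drops to a single bond, and C2-C8 drops to a single bond. No bond breaks.

What is new in the product? A five-membered carbon ring now stands, made of C2, C8, C7, C5 and the central carbon. C8 is drawn with a defined configuration. The formal positive charge has left the oxygen and stands on C5, which keeps its one hydrogen. The oxygen is now a hydroxyl group on the central carbon, and that carbon is joined to C2 by a double bond, with the trifluoromethyl group still on C2.

Electronic energies in the gas phase, barriers from the reactant at its lowest located minimum; both levels on geometries from B3LYP-D3(BJ)/def2-SVP. 18.2 kcal/mol at M06-2X/def2-TZVP, 17.9 kcal/mol at ωB97M-V/def2-TZVP: this step's barrier moves by -0.3 kcal/mol between the two. Of its class 130 steps are computed alike: for them that move has a median of -0.7 kcal/mol, and eight of ten lie between -1.4 kcal/mol and -0.2 kcal/mol: this step lies inside that span. In eight of ten or more of these steps the class's median, added to the barrier at M06-2X/def2-TZVP, gave the barrier at ωB97M-V/def2-TZVP to within 0.7 kcal/mol: on a next step of the class computed alike allow for that much. On this step itself 18.2 kcal/mol with the median added gives 17.5 kcal/mol, 0.4 kcal/mol from the 17.9 kcal/mol at ωB97M-V/def2-TZVP: within that allowance; taken as it is, the barrier at M06-2X/def2-TZVP misses that at ωB97M-V/def2-TZVP by 0.3 kcal/mol; this step is one of the 130 steps counted.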